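I start at the reactant end of the path, with every bond still as drawn. The step is `C1CC1[NH2+:5][BH3-:9].c1coc(C[CH:3]=[O:8])n1>>C1CC1[NH:5][BH2:9].c1coc(C[CH2:3][OH:8])n1`. The step drawn here, read from left to right, is a transfer of two hydrogens from an amine borane to a carbonyl group.

I read the left side. One partner carries a three-membered carbon ring. The other carries a five-membered ring with one oxygen and one nitrogen in it, and a side chain of two carbons. N5 bears a formal plus charge. B9 bears a formal minus charge. N5 holds H5. B9 holds H9. C3 is double-bonded to O8.

Now the right side. The former H9 sits on C3. The former H5 sits on O8. Both formal charges are gone. B9 and N5 are still joined in the drawing. B9 keeps two hydrogens. N5 keeps one. Neither ring is touched, on either side.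

That settles the list of changes. B9-H9 breaks. H5-N5 breaks. H9-C3 forms. H5-O8 forms. C3-O8 drops to a single bond. One partner gives up two hydrogens and the other takes them up. I commit to these bonds and follow them along the path.

I fix my terms now. For the energies, unless something else is named, barriers are counted from the complex of the two partners and given in electronic energy, in the gas phase, at B3LYP-D3(BJ)/def2-SVP. For the bonds, charges are IAO charges and bond orders are Wiberg bond orders in the IAO basis.

My eyes go to H5 and O8, and to H9 and C3. How far apart are these atoms at the opening point of the stretch, and what do H5-N5 and B9-H9 measure there? 2% of the way along the stretch of the path in which the bonds change, the electronic energy at B3LYP-D3(BJ)/def2-SVP in the gas phase lies 4.0 kcal/mol above the complex of the two partners; H5-O8 measures 1.79 Å (bond order 0.07), H9-C3 measures 2.15 Å (0.05), H5-N5 measures 1.03 Å (0.82), B9-H9 measures 1.23 Å (0.91).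

Now I go to the top of the climb. Where does the transition state lie? The transition state comes at 48% of the stretch of the path in which the bonds change. Is it early or late? Early or late is judged here by the bond orders: on average the four forming and breaking bonds have come 39% of their way at the transition state (early under 40%, late over 60%), which makes it early; the place on the way, in per cent of the stretch, is a second measure.

How high is this saddle point? The calculation gives a 9.0 kcal/mol barrier in electronic energy above the complex of the two partners at B3LYP-D3(BJ)/def2-SVP in the gas phase. Beside it stands a 13.2 kcal/mol barrier in electronic energy above the complex of the two partners at ωB97M-V/def2-TZVP//B3LYP-D3(BJ)/def2-SVP in the gas phase.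

Does anything interrupt the path along the way? The path runs in one stage.

I move on to the far side of the stretch. My eyes go to H5-N5 and B9-H9 once more, the two bonds that break. What do they measure there, and where do H5-O8 and H9-C3 stand? 97% of the way along the stretch of the path in which the bonds change, the electronic energy at B3LYP-D3(BJ)/def2-SVP in the gas phase lies 11.0 kcal/mol below the complex of the two partners; H5-O8 measures 0.98 Å (bond order 0.79), H9-C3 measures 1.11 Å (0.89), H5-N5 measures 1.87 Å (0.08), B9-H9 measures 1.97 Å (0.06).

The point at 97% of that stretch is not the path's end: its energy stands 9.7 kcal/mol above the minimum at the product end of the path. The whole path has a reaction energy that comes to -20.7 kcal/mol in electronic energy between the minima at the two ends of the path at B3LYP-D3(BJ)/def2-SVP in the gas phase.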